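The groups around the reacting atoms can be read straight off the drawing: `COc1ccccc1C[CH2:9][C:8](=O)[CH:7]=[N+:3]=[N-:4]>>COc1ccccc1C[CH2:9][CH:7]=[C:8]=O.[N:3]#[N:4]`. The step drawn here, read from left to right, is a Wolff rearrangement.

On the left, C7 bears one hydrogen and the diazo group, in which N3 carries the formal plus charge and N4 the formal minus charge. Next to C7 stands C8, a ketone carbon with its oxygen double-bonded. The starting molecule is a diazo ketone, with C7 between the diazo nitrogens and the carbonyl group. On the other side of C8 sits C9, a methylene group. C9 is joined to a second methylene group, and that one to a benzene ring, with a methoxy group on the ring carbon next to the one bearing the chain. The ring, the methoxy group and the second methylene group carry no labels, and they stand unchanged on both sides of the equation.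

The C7-N3 bond breaks, and N3 and N4 leave as neutral dinitrogen, `[N:3]#[N:4]`, with N3-N4 drawn as a triple bond where the diazo group has it double. The C9-C8 bond breaks as well, and the C9-C7 bond forms in the same step. C8-C7 rises to a double bond. The new organic molecule, `COc1ccccc1C[CH2:9][CH:7]=[C:8]=O`, is a ketene: C8 now bears two double bonds, one to its oxygen and one to C7, and C7 bears a hydrogen and C9.

The geometries come from B3LYP-D3(BJ)/def2-SVP; the barriers, electronic energies in the gas phase, count from the reactant at its lowest located minimum. +0.7 kcal/mol: by so much this step's barrier moves from B3LYP/def2-SVP, 43.9 kcal/mol, to B3LYP-D3(BJ)/def2-SVP, 44.6 kcal/mol. In its class, 104 steps computed alike, the same change comes to 0.0 kcal/mol in the median and to between -0.7 kcal/mol and +0.7 kcal/mol in eight of ten: this step lies at the upper edge of that span. The class's median move, 0.0 kcal/mol, is small: what counts on a next step of this class computed alike is the allowance: the barrier at B3LYP/def2-SVP with the median added came within 0.7 kcal/mol of the barrier at B3LYP-D3(BJ)/def2-SVP in eight of ten or more of these steps. On this step itself 43.9 kcal/mol with the median added gives 43.9 kcal/mol, 0.7 kcal/mol from the 44.6 kcal/mol at B3LYP-D3(BJ)/def2-SVP: within that allowance; with nothing added the two barriers lie 0.7 kcal/mol apart; this step is one of the 104 steps counted. B3LYP-D3(BJ)/def2-SVP puts this step's barrier too high: on the same geometries ωB97M-V/def2-TZVP gives 35.8 kcal/mol.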